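`Fc1ccccc1[C:3]#[N+:8][S-:6].CCO[C:7]#[CH:1]`

A fluorinated phenyl ring sits on C3 of the nitrile sulfide and an ethoxy group sits on C7 of the alkyne in the reaction `Fc1ccccc1[C:3]#[N+:8][S-:6].CCO[C:7]#[CH:1]>>CCO[c:7]1[s:6][n:8][c:3](-c2ccccc2F)[cH:1]1`. As drawn, from left to right, this step is a 1,3-dipolar cycloaddition of a nitrile sulfide to an alkyne.

The partner `Fc1ccccc1[C:3]#[N+:8][S-:6]` holds a chain of three atoms that take part: C3, N8 and S6. C3 is joined to N8 by a triple bond, and N8 is joined to S6 by a single bond. N8 carries a positive formal charge and S6 a negative one, and the molecule as a whole is neutral. S6 bears no further substituent. C3 bears one group, the phenyl ring, and the fluorine stands on the ring carbon ortho to the point of attachment. The partner `[CH:1]#[C:7]OCC` is a terminal alkyne whose carbons C1 and C7 are joined by a triple bond. C1 carries a hydrogen. C7 carries the oxygen of the ethoxy group, and this oxygen holds the ethyl chain. This molecule has no formal charges.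

Two bonds form. C3-C1 forms between the carbon end of the nitrile sulfide and the alkyne carbon that carries hydrogen, and S6-C7 forms between the sulfur end and the alkyne carbon that carries oxygen. C3-N8 is drawn as a triple bond on the left of the arrow and as a ring bond on the right. C1-C7 is also drawn as a triple bond on the left and as a ring bond on the right. The product `CCO[c:7]1[cH:1][c:3](-c2ccccc2F)[n:8][s:6]1` is an isothiazole with a new five-membered ring. In this ring C3 bears the fluorophenyl group, C7 bears the ethoxy group and C1 keeps its hydrogen, and N8 and S6 carry no formal charge.

Both barriers count from the separated molecules, at B3LYP-D3(BJ)/def2-SVP in the gas phase, with geometries and harmonic frequencies of that level; in this class two molecules meet at the saddle point. Vibrations keep half a quantum each even at absolute zero: the zero-point energy; its change on the way to the saddle point goes into the barrier. 8.2 kcal/mol in electronic energy, 8.4 kcal/mol with zero-point energy: a correction of +0.2 kcal/mol. In the 337 reactions counted for this class the median correction is +0.5 kcal/mol, four in five from +0.3 kcal/mol to +0.8 kcal/mol. What to try on a further reaction of the class: add 0.5 kcal/mol, allow a margin of 0.3 kcal/mol; at least four cases in five stayed inside that. 8.2 kcal/mol plus 0.5 kcal/mol makes 8.7 kcal/mol; computed: 8.4 kcal/mol; the gap, 0.3 kcal/mol, lies inside the margin.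

How often such an estimate holds was counted on some computed cases of the class; for further cases it may hold less often.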